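Take only what the drawing shows: `c1(c([c:3]c(cc1)C(C)(C)C)OC[CH:6]=[CH2:5])-c1ccc(C(NCc2ccccc2)=O)cc1>>[CH2:5]1[c:3]2c(c(ccc2C(C)(C)C)-c2ccc(C(=O)NCc3ccccc3)cc2)OC[CH:6]1`. C3 is a ring carbon with an open valence. One neighbouring ring carbon bears the tert-butyl group, and the other bears the ether oxygen. That oxygen carries a methylene, then C6 and the terminal C5 of the allyl group. One bond forms, C5-C3, and C5-C6 becomes a single bond. C6 bears the open valence in the product. The reaction is a six-membered ring closure by an aryl radical on an allyl group.

What could be argued from these structures alone? The forecaster reasoned that the aryl radical should be very reactive and unstabilised. It reasoned that a strong sigma bond gained at the expense of a pi bond should release much energy, so the transition state should be early with a long forming bond. Attack at the unsubstituted terminal carbon should be intrinsically easy. The forecaster thought the short tether would make it hard for the radical orbital to reach the far alkene carbon, and that this would add to the electronic barrier. Freezing the rotations of the tether should add an entropy cost to the free energy barrier.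

So how long is the forming bond? The reactant gives the reference for the alkene, with a C5-C6 length of 1.32 Å at the reactant end. The transition state has C5-C3 of length 2.30 Å in the transition structure, next to C5-C6 at 1.35 Å at the transition state. The forecast of 2.35 Å for C5-C3 was 0.05 Å too long. For scale, the product has C5-C3 at 1.52 Å at the path's end, beside C5-C6 of length 1.49 Å at the path's end.

An energy needs its terms stated: the scale is gas-phase free energy (low modes after Grimme, 1 atm and 298 K), from the path's first minimum. The neural network potential OrbMol v2 gave both energies and geometries. How high is the step? The climb comes out as a 9.1 kcal/mol barrier. The blind guess of 8.5 kcal/mol for the barrier proved 0.6 kcal/mol too low. And what is the balance of the whole step? The calculation shows a reaction energy of -28.8 kcal/mol, between the path's two minima. One initial conformer stands behind the barrier. The potential imitates ωB97M-V/def2-TZVPD.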